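The forecaster had the drawing to work from: the two structures, the bonds that change, the level, the medium and the questions asked. What it could not see was any number from the calculation. As a synthetic chemist, I start where it started, with the step as drawn: `[F:1][C:4][F:5].Fc1ccccc1[C:2]#[C:6]C(F)(F)F>>Fc1ccccc1[C:2]1=[C:6](C(F)(F)F)[C@:4]1([F:1])[F:5]`.

The step drawn here, read from left to right, is an addition of a singlet carbene to an alkyne (a cyclopropene forms).

Partner A is `[F:1][C:4][F:5]`, which bears F1, C4 and F5, and partner B is `Fc1ccccc1[C:2]#[C:6]C(F)(F)F`, which bears C2 and C6.

C4 carries two fluorines and nothing else. C2 carries the ortho-fluorophenyl ring, and C6 carries the trifluoromethyl group. These two carbons begin joined by a triple bond. The product is a three-membered ring with a double bond in it, and its third ring carbon bears both fluorines. Two bonds must form, C4-C2 and C4-C6.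

The forecaster reasoned that the carbene would have a filled lone pair and an empty p orbital. It reasoned that fluorine lone pairs would feed that empty orbital, which would make the carbene a tame electrophile. A stabilised carbene of this kind should meet a real barrier. An alkyne should be a poorer partner than an alkene, because its pi system would be held tighter. The trifluoromethyl group on C6 should pull electrons from the triple bond, and that should slow an electrophilic carbene further. The forecaster inferred a figure for the barrier from these points, counted from the complex of the two partners.

The same reasoning was carried over to the shape of the transition state. The ortho-fluorophenyl group on C2 might stabilise developing positive character at that carbon by conjugation. The forecaster reasoned that bonding would develop faster at the carbon whose neighbour could carry that charge. The forecaster concluded that C4 would stand closer to C6 and that the bond to C2 would be considerably longer. Both distances should stay clearly above a formed carbon-carbon bond. The triple bond should be only slightly stretched, and the fluorines on the carbene should hardly have begun to bend back. The forecaster concluded that the transition state would lie early on the path.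

Now to the calculation. The optimised saddle point has a single imaginary frequency of 347i cm-1, and the path runs in one stage. For the energies, unless something else is named, an energy here is an enthalpy at ωB97M-V/def2-TZVP on geometries from B3LYP-D3(BJ)/def2-SVP in the gas phase, and a barrier is counted from the complex of the two partners.

How high is the climb? The calculation gives a 15.2 kcal/mol barrier in enthalpy above the complex of the two partners at ωB97M-V/def2-TZVP//B3LYP-D3(BJ)/def2-SVP in the gas phase. The blind forecast of 14.0 kcal/mol for the barrier in enthalpy above the complex of the two partners at ωB97M-V/def2-TZVP//B3LYP-D3(BJ)/def2-SVP in the gas phase came out 1.2 kcal/mol too low, which counts as a hit. The step as a whole carries a -47.5 kcal/mol reaction energy in enthalpy between the minima at the two ends of the path at ωB97M-V/def2-TZVP//B3LYP-D3(BJ)/def2-SVP in the gas phase.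

Where do the two carbon-carbon distances land? The optimised structure has C4-C2 measuring 1.99 Å at the transition state. The forecast of 2.55 Å for C4-C2 came out 0.56 Å too long. The second new bond shows C4-C6 measuring 2.55 Å. The forecast of 2.20 Å for C4-C6 came out 0.35 Å too short. For scale, the ring in the product has C4-C2 measuring 1.46 Å at the product end of the path and C4-C6 measuring 1.45 Å.

Next comes the bonding, and bond orders are Wiberg bond orders in the IAO basis and charges are IAO charges, at B3LYP-D3(BJ)/def2-SVP. The two new bonds stand at a C4-C2 bond order of 0.39 at the transition state and a C4-C6 bond order of 0.30. The link between the two alkyne carbons shows a C2-C6 bond order of 2.35. The carbene keeps an F1-C4 bond order of 1.08 and a C4-F5 bond order of 1.09.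

Does charge pass between the partners? In the calculation, partner A has taken up 0.04 e of charge at the transition state, and partner B has given up 0.04 e of charge at the transition state. Along the motion that carries the structure over the saddle point, of the stretching of the two forming bonds in the imaginary mode, C4-C2 makes up 78%. The two forming bonds also have a synchronicity of 0.86 at the transition state.

How far along the path does this structure sit? Here C4-C2 has made 39% of its change in bond order at the transition state, and C4-C6 has made 30% of its change in bond order. Counting both, the two forming bonds have made 34% of their change in bond order on average. The blind forecast that the transition state would be early holds: this is an early transition state.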